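What barrier and what transition state does the step `CS(=O)(=O)[C:7]([CH:3]=[CH2:4])=[CH2:2].CCOC(=O)[C:8]#[CH:6]>>CCOC(=O)[C:8]1=[CH:6][CH2:4][CH:3]=[C:7](S(C)(=O)=O)[CH2:2]1` have, and how does each compare with a forecast made from the structures alone?

The forecaster could see the structures, the bonds that change, the level and the medium, and it could see no number from the calculation. The step drawn here, read from left to right, is a Diels-Alder reaction with an alkyne as the dienophile. Turning an acyl group about its bond to the alkyne carbon can give more than one saddle point, and only one of them is given here, so its barrier is not shown to be the lowest; in a check of twelve reactions of ester and ketone alkynes (b3lyp-d3bj with def2-svp, three starts each, one group turned) two or three were found, the next about as high as the lowest on ten.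

The answer takes the structures, then the forecast, then the calculation item by item. Read from the drawing, partner A is `[CH2:4]=[CH:3][C:7](=[CH2:2])S(C)(=O)=O`, which bears C2, C3, C4 and C7, and partner B is `[CH:6]#[C:8]C(=O)OCC`, which bears C6 and C8. C2 and C4 are the two methylene ends of the diene, and C3 and C7 are its inner carbons. C2 is bonded to C7, and C4 is bonded to C3. The methylsulfonyl group stands on C7. The ethyl ester stands on C8, and C6 carries only a hydrogen. Two bonds form, C4-C6 and C2-C8, and they close a six-membered ring. In that ring C3-C7 rises to a double bond, while C4-C3 and C7-C2 drop to single bonds. A double bond remains between C6 and C8. Going round the product, the sulfonyl carbon C7 is joined to C2, and C2 is joined to the ester carbon C8.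

From these structures the forecaster reasoned that the sulfonyl group would pull electron density out of the diene and make it a poorer donor. It reasoned that the ester would make the alkyne a good acceptor. The forecaster concluded that the match between this donor and this acceptor would be weak. It expected a barrier above that of plain butadiene with the same alkyne. It also thought an alkyne a little less reactive than the corresponding alkene. For the lengths, the forecaster pictured C8 as the more polarized end of the alkyne. It expected the bond to the bare end C6 to be the shorter of the two. It expected C2-C8 to be the longer one because of the ester on C8 and the sulfonyl group on C7. The forecaster concluded that so poorly matched a pair should have a central transition state.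

The calculation locates a saddle point with a single imaginary frequency of 456i cm-1. Along the path the bonds change in one stage. What do the forming bonds measure at this saddle point? Take the new bond at C6, where the optimised structure has C4-C6 at 2.20 Å at the transition state. The forecast of 2.15 Å for C4-C6 came out 0.05 Å too short, which counts as a hit. The new bond at C8 appears as C2-C8 at 2.38 Å. As for this second distance, the forecast of 2.45 Å for C2-C8 came out 0.07 Å too long, which counts as a hit. The closed ring has C4-C6 at 1.50 Å at the product end of the path and C2-C8 at 1.51 Å.

How far have the bonds come at the saddle point? Here the bond orders are of Wiberg's kind, in the IAO basis and the charges are IAO charges, at B3LYP-D3(BJ)/def2-SVP. The two new bonds stand at C4-C6 with a bond order of 0.34 at the transition state and C2-C8 with a bond order of 0.24. Within the diene unit the structure has C3-C7 with a bond order of 1.30, C4-C3 with a bond order of 1.55 and C7-C2 with a bond order of 1.58. The alkyne unit has C6-C8 with a bond order of 2.49. The pair of new bonds has a synchronicity of 0.84 at the transition state. C4-C6 makes up 59% of the stretching of the two forming bonds in the imaginary mode, and C2-C8 makes up 41% of the stretching of the two forming bonds in the imaginary mode. Measured against the product, C4-C6 has covered 32% of the way to its product bond order at the transition state, and C2-C8 has covered 23% of the way to its product bond order. The two forming bonds have made 28% of their change in bond order on average. The blind forecast that the transition state would be central does not hold: the saddle point is early.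

How much charge passes between the two molecules? The computed charges say that partner A has given up 0.08 e of charge at the transition state, and that partner B has taken up 0.08 e of charge at the transition state. Where do the frontier orbitals lie? Partner A has the HOMO of partner A at -7.4 eV at B3LYP-D3(BJ)/def2-SVP and the LUMO of partner A at -1.8 eV at B3LYP-D3(BJ)/def2-SVP. Partner B has the HOMO of partner B at -7.8 eV at B3LYP-D3(BJ)/def2-SVP and the LUMO of partner B at -1.4 eV at B3LYP-D3(BJ)/def2-SVP. Across the pair, the gap from the HOMO of partner A to the LUMO of partner B at B3LYP-D3(BJ)/def2-SVP, 6.0 eV, and the gap from the HOMO of partner B to the LUMO of partner A at B3LYP-D3(BJ)/def2-SVP, 6.0 eV, are about the same.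

What remains is the energy of the step. For what comes now, here the level is ωB97M-V/def2-TZVP//B3LYP-D3(BJ)/def2-SVP in the gas phase, energies are told in electronic energy and a barrier is measured from the separated molecules, save where something else is named. What does it cost to bring each molecule into its shape at the saddle point? The electronic distortion energy of partner A at B3LYP-D3(BJ)/def2-SVP in the gas phase, 14.8 kcal/mol, is larger than that of partner B, 10.0 kcal/mol. The 14.8 kcal/mol of electronic energy to distort partner A, the 10.0 kcal/mol of electronic energy to distort partner B and the electronic interaction energy of -19.1 kcal/mol between them add up to the barrier of 5.7 kcal/mol in electronic energy above the separated molecules at B3LYP-D3(BJ)/def2-SVP in the gas phase. How much energy does the whole step release? The two sides are separated by a reaction energy of -74.5 kcal/mol in electronic energy between the separate, relaxed molecules of the two sides at ωB97M-V/def2-TZVP//B3LYP-D3(BJ)/def2-SVP in the gas phase. And how high is the climb to the saddle point? The calculation arrives at a barrier that comes to 13.0 kcal/mol in electronic energy above the separated molecules at ωB97M-V/def2-TZVP//B3LYP-D3(BJ)/def2-SVP in the gas phase. The blind forecast of 22.0 kcal/mol for the barrier in electronic energy above the separated molecules at ωB97M-V/def2-TZVP//B3LYP-D3(BJ)/def2-SVP in the gas phase came out 9.0 kcal/mol too high.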